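A: The forecaster saw the structures, the bonds that change, the level and the medium. It saw no number of the calculation. The reaction as drawn is `C[C:5](C)([OH:7])[C:4]1(C)O[CH2:8]1>>C[C:5]1(C)[CH2:8]O[C:4]1(C)[OH:7]`.

B: Read the drawing for me. What sits where?

A: C4 belongs to a three-membered ring with the ring oxygen and C8, and it carries one methyl group. C5 carries two methyl groups and the hydroxyl oxygen O7. In the product a four-membered ring holds C4, C5, C8 and the ring oxygen, and O7 is bonded to C4.

B: So two bonds form and two break?

A: Yes. C5-C8 and C4-O7 form, while C4-C8 and C5-O7 break. The ring oxygen keeps both of its bonds.

B: What did the forecaster make of that exchange?

A: The forecaster pictured C8 sliding from C4 to C5 and O7 sliding the opposite way. It reasoned that one four-centre transition state would carry both migrations. It argued that the array could not sustain good overlap for both migrating groups at once.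

B: And the substituents? Could they help?

A: The forecaster expected some help from the methyl groups and the ring oxygen, but it judged that help to be slight. It thought that hydroxyl should be a poor migrating group in a neutral shift. The forecaster argued that going from a three-membered to a four-membered ring should give little pull. It concluded that the barrier would be typical of a neutral shift of this kind without strong acceleration.

B: What shape did it give the transition state?

A: It expected the forming C5-C8 to be long. It expected the breaking C5-O7 to be stretched and to stay the shorter of the two. The forecaster reasoned that the migrating carbon and oxygen would stand roughly midway between their old and new centres. It concluded that the transition state should be central.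

B: Now the calculation. Is there a real saddle point, and how many stages does the path have?

A: The optimised structure has a single imaginary frequency of 884i cm-1, and the path has a single stage.

B: How high does it stand?

A: The level is ωB97M-V/def2-TZVP//B3LYP-D3(BJ)/def2-SVP in the gas phase and the energies are given in electronic energy, unless something else is named; a barrier is counted from the minimum at the reactant end of the path. For the step as a whole the calculation has a reaction energy in electronic energy between the minima at the two ends of the path at ωB97M-V/def2-TZVP//B3LYP-D3(BJ)/def2-SVP in the gas phase that comes to -9.3 kcal/mol. The saddle point stands at a barrier of 96.6 kcal/mol in electronic energy above the minimum at the reactant end of the path at ωB97M-V/def2-TZVP//B3LYP-D3(BJ)/def2-SVP in the gas phase. The blind forecast of 55.0 kcal/mol for the barrier in electronic energy above the minimum at the reactant end of the path at ωB97M-V/def2-TZVP//B3LYP-D3(BJ)/def2-SVP in the gas phase came out 41.6 kcal/mol too low.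

B: Take the new carbon-carbon bond next.

A: The product has a C5-C8 distance of 1.54 Å at the product end of the path, and the saddle point has a C5-C8 distance of 2.37 Å at the transition state. The forecast of 2.15 Å for C5-C8 came out 0.22 Å too short.

B: And the carbon-oxygen bond that breaks at C5?

A: The reactant has a C5-O7 distance of 1.43 Å at the reactant end of the path, and the saddle point has a C5-O7 distance of 2.13 Å at the transition state. The forecast of 1.95 Å for C5-O7 came out 0.18 Å too short.

B: What about the other two bonds?

A: For the ring bond that breaks, the reactant has a C4-C8 distance of 1.47 Å at the reactant end of the path, and the saddle point has a C4-C8 distance of 1.87 Å at the transition state. For the new bond to O7, the product has a C4-O7 distance of 1.39 Å at the product end of the path, and the saddle point has a C4-O7 distance of 1.95 Å at the transition state.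

B: How far has each bond come at the saddle point?

A: The charges are IAO charges and the bond orders are of Wiberg's kind, in the IAO basis, at B3LYP-D3(BJ)/def2-SVP. The bond order of C5-C8 at the transition state, 0.28, and that of C4-O7, 0.32, are about the same, and the bond order of C5-O7 at the transition state, 0.27, is smaller than that of C4-C8, 0.35. C5-C8 has made 28% of its change in bond order at the transition state, and C4-O7 has made 30% of its change in bond order. C4-C8 has made 65% of its change in bond order, and C5-O7 has made 75% of its change in bond order.

B: And over all four?

A: The four forming and breaking bonds have made 50% of their change in bond order on average. The blind forecast that the transition state would be central holds: the transition state is central.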